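In `C[CH2:3][O:7][C:4](=O)[O:1]N>>C[CH2:3][O:1]N.O=[C:4]=[O:7]`, C3-O1 forms, C3-O7 breaks and C4-O1 breaks. This step is classed by the bonds that change in it: a carbon-oxygen bond forms, two carbon-oxygen bonds break and a carbon-oxygen single bond becomes a double bond; the other members are steps that start from one molecule, taken from two public data sets and computed anew, that share this pattern. In the steps of one class the same bonds change and the same ones share an atom; the members have at most 10 non-hydrogen atoms.

The reactant, `C[CH2:3][O:7][C:4](=O)[O:1]N`, is a single open-chain molecule, a carbonate with an ethyl group on one side and an amino group on the other. Its central atom is C4, a carbonyl carbon that carries three oxygens: an unlabelled oxygen joined by a double bond, and O7 and O1 joined by single bonds. O7 links C4 to C3, the methylene carbon of the ethyl group, and C3 bears a methyl group as its one carbon neighbour. O1 links C4 to the nitrogen of the amino group through an oxygen-nitrogen single bond. In the same step C4-O7 rises to a double bond. At the saddle point the reacting atoms C3, O7, C4 and O1 form a ring of four atoms. The step gives two molecules: ethoxyamine, `C[CH2:3][O:1]N`, whose O1 now bears the ethyl group and the amino group, and carbon dioxide, `O=[C:4]=[O:7]`, whose C4 now bears two double bonds, one of them to O7.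

In this class one molecule passes through the saddle point; level, geometries and harmonic frequencies: B3LYP-D3(BJ)/def2-SVP; an ideal gas, 298.15 K, 1 atm; barriers count from the minimum at the reactant end of the path. From electronic to Gibbs free energy a barrier adds three changes: zero-point energy, thermal enthalpy, and entropy times minus the temperature. This step's barrier: 62.9 kcal/mol in electronic energy, 59.4 kcal/mol in free energy; the correction is -3.5 kcal/mol. A lone molecule gives up neither its translation nor much of its rotation on the way up, so the entropy term stays small: -0.5 kcal/mol. The class is counted over 110 steps: their median correction is -2.1 kcal/mol, and four in five of them fall between -3.4 kcal/mol and -0.9 kcal/mol; the step told here lies under that range. On a further step of the class take 2.1 kcal/mol off the electronic barrier and keep a margin of 1.3 kcal/mol: that held in at least four of five counted steps. Checked on this step itself: 60.8 kcal/mol from the rule, 59.4 kcal/mol from the calculation, a distance of 1.4 kcal/mol, outside the margin.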